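`CC(=O)c1ccc([C:3](=[O:2])[SiH3:8])cc1`

The carbonyl carbon C3 of `CC(=O)c1ccc([C:3](=[O:2])[SiH3:8])cc1` carries three groups: O2 through a double bond, Si8 through a single bond, and a benzene ring through a single bond. Si8 bears three hydrogens, and C3 is its one link to the rest of the molecule. O2 is terminal, bonded to C3 alone. The benzene ring has six carbons and two substituents, which stand para to each other. One substituent holds the labelled atoms. The other is an acetyl group, with a second carbonyl carbon that bears a methyl group and its own oxygen. The whole reaction, with labels on the reacting atoms, is `CC(=O)c1ccc([C:3](=[O:2])[SiH3:8])cc1>>CC(=O)c1ccc([C:3][O:2][SiH3:8])cc1`. The step drawn here, read from left to right, is a 1,2-shift of silicon from carbon to oxygen in an acylsilane. Counted from the drawing, one bond forms, one bond breaks, and one bond changes its order, and all three lie among the labelled atoms C3, O2 and Si8. Si8-O2 forms, between the silicon and the carbonyl oxygen. Si8-C3 breaks, which separates the silicon from the carbon that held it in the reactant. C3-O2 drops to a single bond. Both structures are drawn neutral, with formal charges on neither. In `CC(=O)c1ccc([C:3][O:2][SiH3:8])cc1`, O2 bears C3 and Si8, each through a single bond, and C3 bears O2 and the benzene ring, drawn as a divalent carbon with two single bonds and no hydrogen. The acetyl group stands unchanged on both sides, and one molecule gives one molecule, an isomer of the reactant. Electronic energies in the gas phase, barriers from the reactant at its lowest located minimum; both levels on geometries from B3LYP-D3(BJ)/def2-SVP. The barrier of this step: 34.3 kcal/mol at B3LYP/def2-SVP; 35.7 kcal/mol at B3LYP-D3(BJ)/def2-SVP; the move, +1.4 kcal/mol. For that change the class's median is +1.4 kcal/mol over 41 steps computed alike; eight of ten lie between +0.5 kcal/mol and +2.1 kcal/mol; this step lies inside that span. The barrier at B3LYP/def2-SVP with the class's median added came within 0.9 kcal/mol of the barrier at B3LYP-D3(BJ)/def2-SVP in eight of ten or more of these steps: allow for as much on a next step of the class. For this step too the sum came within the allowance: 35.7 kcal/mol, 0.0 kcal/mol from its barrier at B3LYP-D3(BJ)/def2-SVP; without the median added the miss is 1.4 kcal/mol; this step is itself among the 41 steps counted.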